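Which number should I quote as the barrier of this addition?

Begin with the groups around the reacting atoms in `C=C[O-:8].C[C:3]1=[CH:9]CCC[C:5]1=[O:7]>>C=C[O:8][C@@H:9]1CCC[C:5]([O-:7])=[C:3]1C`. The negative charge of `C=C[O-:8]` sits on O8, and O8 is bonded to a vinyl group. The partner `C[C:3]1=[CH:9]CCC[C:5]1=[O:7]` is a six-membered ring. In it, C9 carries one hydrogen and is double-bonded to C3. C3 carries a methyl group and is also bonded to C5, the carbonyl carbon, which is double-bonded to O7. On the right side, O8-C9 is a new bond. C3-C5 rises to a double bond, C9-C3 drops to a single bond, and C5-O7 drops to a single bond, with the negative charge now drawn on O7.

The step drawn here, read from left to right, is a conjugate addition to an unsaturated carbonyl compound.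

From the structures alone, one would expect the barrier to be the cost of bringing an anion onto the alkene while charge moves through to O7. The forecaster reasoned that O8 is a reactive nucleophile and that C9 is open to attack. It argued that the methyl group on C3 should raise the barrier a little by donating into the double bond. For the overall energy, the forecaster reasoned that a new carbon-oxygen single bond should pay for the lost carbon-carbon pi bond. The ring enolate was thought to be more stable than the small enolate consumed, probably mistakenly, since in solution a ketone enolate is usually more basic than an aldehyde enolate. The forecaster expected the step to run downhill, though less strongly than a carbon attack would.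

Now for your question, since one saddle point can carry several correct numbers. Energies are given in electronic energy at ωB97M-V/def2-TZVP//B3LYP-D3(BJ)/ma-def2-SVP (with p functions on hydrogen) in a conductor-like polarizable continuum model of dimethyl sulfoxide, unless something else is named, and a barrier is counted from the separated molecules; the geometries were optimised in that medium too. On that footing, the calculation finds a barrier in electronic energy above the separated molecules at ωB97M-V/def2-TZVP//B3LYP-D3(BJ)/ma-def2-SVP (with p functions on hydrogen) in a conductor-like polarizable continuum model of dimethyl sulfoxide that comes to 5.9 kcal/mol. As for the height of the climb, the blind forecast of 10.0 kcal/mol for the barrier in electronic energy above the separated molecules at ωB97M-V/def2-TZVP//B3LYP-D3(BJ)/ma-def2-SVP (with p functions on hydrogen) in a conductor-like polarizable continuum model of dimethyl sulfoxide was 4.1 kcal/mol too high.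

Let us walk through the other kinds of energy in turn. The first stop is a barrier in electronic energy with zero-point energy above the separated molecules at ωB97M-V/def2-TZVP//B3LYP-D3(BJ)/ma-def2-SVP (with p functions on hydrogen) in a conductor-like polarizable continuum model of dimethyl sulfoxide that comes to 7.5 kcal/mol. Next in line stands a barrier in enthalpy above the separated molecules at ωB97M-V/def2-TZVP//B3LYP-D3(BJ)/ma-def2-SVP (with p functions on hydrogen) in a conductor-like polarizable continuum model of dimethyl sulfoxide that comes to 7.0 kcal/mol. The step to free energy brings us to a barrier in free energy (harmonic, 1 atm) above the separated molecules at ωB97M-V/def2-TZVP//B3LYP-D3(BJ)/ma-def2-SVP (with p functions on hydrogen) in a conductor-like polarizable continuum model of dimethyl sulfoxide that comes to 19.3 kcal/mol.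

The treatment of low modes after Grimme places the entropy of each vibration between that of a harmonic oscillator and that of a free rotor, with softer vibrations closer to the rotor, while zero-point energy and enthalpy stay harmonic. This treatment leads to a barrier in free energy (low modes after Grimme, 1 atm) above the separated molecules at ωB97M-V/def2-TZVP//B3LYP-D3(BJ)/ma-def2-SVP (with p functions on hydrogen) in a conductor-like polarizable continuum model of dimethyl sulfoxide that comes to 19.7 kcal/mol.

The standard state is the remaining switch. The harmonic route then ends at a barrier in free energy (harmonic, 1 M) above the separated molecules at ωB97M-V/def2-TZVP//B3LYP-D3(BJ)/ma-def2-SVP (with p functions on hydrogen) in a conductor-like polarizable continuum model of dimethyl sulfoxide that comes to 17.4 kcal/mol. The route with the low modes ends at a barrier in free energy (low modes after Grimme, 1 M) above the separated molecules at ωB97M-V/def2-TZVP//B3LYP-D3(BJ)/ma-def2-SVP (with p functions on hydrogen) in a conductor-like polarizable continuum model of dimethyl sulfoxide that comes to 17.8 kcal/mol.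

You can also vary the method while the structures stay put. Keeping the structures of the saddle point and of the minima on both sides as B3LYP-D3(BJ)/ma-def2-SVP (with p functions on hydrogen) gave them, the barrier in electronic energy above the separated molecules in a conductor-like polarizable continuum model of dimethyl sulfoxide is 6.4 kcal/mol at B3LYP-D3(BJ)/ma-def2-SVP (with p functions on hydrogen), 6.9 kcal/mol at B3LYP-D3(BJ)/def2-TZVP, 4.4 kcal/mol at PBE0-D3(BJ)/def2-TZVP and 5.9 kcal/mol at ωB97M-V/def2-TZVP.

Where does the step lead? The path ends with a reaction energy in electronic energy between the minima at the two ends of the path at ωB97M-V/def2-TZVP//B3LYP-D3(BJ)/ma-def2-SVP (with p functions on hydrogen) in a conductor-like polarizable continuum model of dimethyl sulfoxide that comes to 4.7 kcal/mol. The geometry's own method reports a reaction energy in electronic energy between the minima at the two ends of the path at B3LYP-D3(BJ)/ma-def2-SVP (with p functions on hydrogen) in a conductor-like polarizable continuum model of dimethyl sulfoxide that comes to 7.0 kcal/mol. The step also has a reaction energy in electronic energy between the separate, relaxed molecules of the two sides at ωB97M-V/def2-TZVP//B3LYP-D3(BJ)/ma-def2-SVP (with p functions on hydrogen) in a conductor-like polarizable continuum model of dimethyl sulfoxide that comes to 1.7 kcal/mol. The blind forecast of -6.0 kcal/mol for the reaction energy in electronic energy between the separate, relaxed molecules of the two sides at ωB97M-V/def2-TZVP//B3LYP-D3(BJ)/ma-def2-SVP (with p functions on hydrogen) in a conductor-like polarizable continuum model of dimethyl sulfoxide was 7.7 kcal/mol too low.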